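What did the forecaster have in hand? The drawn structures, the list of bonds that change, the level and the medium. It had no number from the calculation. I begin from the same place.

The reactant is `C/[C:3](=[NH+:5]/[CH2-:7])[C@H:1](O)[CH:4](C)C`. N5 carries a formal positive charge and C7 a formal negative one. C1 holds a hydroxyl group and is bonded to C4, which bears two methyl groups. The product is `C/[C:3]([NH:5][CH2:7][CH:4](C)C)=[CH:1]\O`, drawn with no formal charges. I set the two pictures side by side. C4-C1 breaks. C4-C7 forms. C3-C1 rises to a double bond. N5-C3 drops to a single bond. The reacting atoms C1, C3, N5, C7 and C4 make a ring of five atoms at the saddle point.

Now the forecaster's reasoning. The forecaster thought that the charge-separated reactant should be high in energy with no solvent around it. It reasoned that the neutral product should make the step strongly exothermic. The forecaster pictured C7 attacking C4 as a nucleophile would attack an alkyl carbon. It expected the electrons of the old bond to feed the new double bond next to the hydroxyl group. The forecaster argued that the branched C4 would force long partial bonds in the five-membered ring. It concluded that the transition state should be early, given the expected exothermicity. The old bond should then be only moderately stretched, and the new one should still be quite long. The forecaster expected a moderate barrier, since it judged the carbanion to be a potent nucleophile.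

I turn to the geometry at the saddle point. The calculation gives C4-C7 at 2.52 Å and C4-C1 at 2.29 Å at the transition state. I also want to know how much bonding is left. A word on definitions: bond orders are Wiberg bond orders in the IAO basis and charges are IAO charges, at B3LYP-D3(BJ)/def2-SVP on the data set's geometries. The calculation gives C4-C7 with a bond order of 0.37 at the transition state and C4-C1 with a bond order of 0.40. On how far each has come: C4-C7 has made 37% of its change in bond order, and C4-C1 has made 58% of its change in bond order. As one figure for both: on average the two forming and breaking bonds stand at 48% of their change in bond order. The framework of the ring shows C3-C1 with a bond order of 1.39 and N5-C3 with a bond order of 1.22. The calculation puts a charge of -0.30 e on C7 and a charge of -0.16 e on C4.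

Now I need energies, and a convention for them: barriers are counted from the reactant as the data set optimised it on its own; unless something else is named they are given in electronic energy, in the gas phase, at B3LYP-D3/TZVP. The energies are the RGD1 data set's own, at B3LYP-D3/TZVP; the set assigned the saddle point to this reaction with a trained classifier and reports no path followed from it at a DFT level; bond orders and charges are ours, at B3LYP-D3(BJ)/def2-SVP on the data set's geometries. How high is the climb? The calculation gives a barrier of 43.8 kcal/mol in electronic energy at B3LYP-D3/TZVP in the gas phase (above the reactant as the data set optimised it on its own). For the balance of the two sides it gives a reaction energy of -28.0 kcal/mol in electronic energy at B3LYP-D3/TZVP in the gas phase (between the molecules of the two sides, each as the data set optimised it on its own). For the way back it gives a 71.9 kcal/mol reverse barrier in electronic energy at B3LYP-D3/TZVP in the gas phase (above the product as the data set optimised it on its own).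

I go through the guesses one by one. On the forming bond: the blind forecast of 2.30 Å for C4-C7 at the transition state came out 0.22 Å too short. On the breaking bond: the forecast of 2.08 Å for C4-C1 came out 0.21 Å too short. On the look of the saddle point: the blind forecast that the transition state would be early does not hold: this is a central transition state. On the height: the blind forecast of 24.0 kcal/mol for the barrier in electronic energy at B3LYP-D3/TZVP in the gas phase (above the reactant as the data set optimised it on its own) came out 19.8 kcal/mol too low.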